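At the reactant end of the path stand the two partners `[CH:3]#[N+:6][S-:7]` and `C1C[C:1](=[O:9])C1`, each with all its drawn bonds intact. The step to follow is `[CH:3]#[N+:6][S-:7].C1C[C:1](=[O:9])C1>>C1C[C:1]2(C1)[S:7][N:6]=[CH:3][O:9]2`. The step drawn here, read from left to right, is a 1,3-dipolar cycloaddition of a nitrile sulfide to a carbonyl group.

In the nitrile sulfide, a chain of heavy atoms runs from C3 through N6 to S7. C3 carries one hydrogen and a triple bond to N6, N6 bears the formal positive charge, and S7 at the other end of the chain bears the formal negative charge. The ketone is a four-membered ring. Its carbonyl carbon is C1, double-bonded to O9, and the other ring atoms are methylene carbons. The product as drawn holds a new five-membered ring and keeps the four-membered ring, and the two rings share one carbon. That shared carbon is C1, and the new ring runs through C1, S7, N6, C3 and O9. Two bonds form: C3-O9 joins the carbon end of the chain to the carbonyl oxygen, and S7-C1 joins its sulfur end to the carbonyl carbon. O9-C1 drops to a single bond. C3-N6, a triple bond on the left of the drawing, is a double bond on the right, and the formal charges on N6 and S7 are gone from the product.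

Two conventions apply from here on. Throughout, bond orders are Wiberg bond orders in the IAO basis and charges are IAO charges. Unless something else is named, an energy here is an electronic energy at B3LYP-D3(BJ)/def2-SVP in the gas phase, and a barrier is counted from the complex of the two partners.

The pairs of atoms to watch are C3 with O9 and S7 with C1. At 4% of the stretch of the path in which the bonds change the electronic energy at B3LYP-D3(BJ)/def2-SVP in the gas phase is 6.2 kcal/mol above the complex of the two partners, with C3-O9 at 2.36 Å (bond order 0.05), S7-C1 at 2.94 Å (0.08).

Where does the transition state lie? The transition state comes at 39% of the stretch of the path in which the bonds change.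

How high does it stand? The calculation arrives at a barrier in electronic energy above the complex of the two partners at B3LYP-D3(BJ)/def2-SVP in the gas phase that comes to 14.5 kcal/mol. Beside it stands a barrier in electronic energy above the complex of the two partners at ωB97M-V/def2-TZVP//B3LYP-D3(BJ)/def2-SVP in the gas phase that comes to 15.9 kcal/mol.

How far have the bond changes come at the transition state? Judged by how far the bond changes have come at the transition state, 33% on average (under 40% early, over 60% late), the transition state is early; the per cent of the stretch says where it lies on the way, which is another measure. The path runs in one stage.

Attention then returns to the same pairs, C3 with O9 and S7 with C1. At 75% of the stretch of the path in which the bonds change the electronic energy at B3LYP-D3(BJ)/def2-SVP in the gas phase is 4.8 kcal/mol below the complex of the two partners, with C3-O9 at 1.44 Å (bond order 0.93), S7-C1 at 2.37 Å (0.71).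

The point at 75% of that stretch is not the path's end: its energy stands 19.8 kcal/mol above the minimum at the product end of the path. The computed step carries a reaction energy of -24.6 kcal/mol in electronic energy between the minima at the two ends of the path at B3LYP-D3(BJ)/def2-SVP in the gas phase. On the same geometries the more reliable ωB97M-V/def2-TZVP gives this step a reaction energy of -32.5 kcal/mol.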